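`C[O:5][C@@H:9](C)[C:4]#[CH:3]`

We begin with the bonds that have to be made and broken. O5-C3 forms and O5-C9 breaks. The whole step on the board is `C[O:5][C@@H:9](C)[C:4]#[CH:3]>>C[O:5][CH:3]=[C:4]=[CH:9]C`, and the reactant is `C#C[C@H](C)OC`.

Let us read the reactant as drawn. O5 carries a methyl group and is bonded to C9. C9 carries a methyl group of its own and a hydrogen, and it is bonded to C4. C4 is triply bonded to C3, and C3 bears the alkyne hydrogen. In the product `C[CH:9]=[C:4]=[CH:3][O:5]C` the methoxy oxygen is bonded to C3, and C4 is the middle carbon of two double bonds. C4-C3 drops to a double bond. C9-C4 rises to a double bond. So the methoxy group changes its carbon, from one side of a three-carbon chain to the other, and the four reacting atoms O5, C9, C4 and C3 form a ring of four atoms at the saddle point.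

That leaves us with questions. How long are the two oxygen contacts at the saddle point? How much bonding does O5 keep to each carbon there? Does the saddle point look like the reactant or like the product? How high is the barrier for a ring of this size?

We take the distances to begin with. As a yardstick, the calculation gives an O5-C9 distance of 1.43 Å in the reactant as the data set optimised it and an O5-C3 distance of 1.38 Å in the product as the data set optimised it. For the saddle point it finds that O5-C3 at the transition state, 1.78 Å, and O5-C9, 1.79 Å, are about the same.

Now the bonding, and we need a convention: the bond orders are of Wiberg's kind, in the IAO basis and the charges are IAO charges, at B3LYP-D3(BJ)/def2-SVP on the data set's geometries. The calculation gives O5-C3 with a bond order of 0.54 at the transition state and O5-C9 with a bond order of 0.58. On how far each has come: O5-C3 has made 52% of its change in bond order, and O5-C9 has made 40% of its change in bond order. The carbon chain is the next thing to ask about, and there the calculation gives C4-C3 with a bond order of 2.14 and C9-C4 with a bond order of 1.18.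

Does the oxygen carry extra charge while it is held by two carbons? The calculation gives a charge of -0.38 e on O5 in the reactant as the data set optimised it, and beside it a charge of -0.37 e on O5 at the transition state.

Where does that place the saddle point between the two sides? By the calculation, on average the two forming and breaking bonds stand at 46% of their change in bond order, and this is a central transition state.

Only now do we ask about energies, and we fix the convention: unless something else is named, an energy here is an electronic energy at B97-D3/def2-mSVP in the gas phase, and a barrier is counted from the reactant as the data set optimised it. The energies at B97-D3/def2-mSVP are those of the data set of Grambow, Pattanaik and Green; the set checked that the motion of the imaginary mode fits the bonds that change and reports no path followed down from the saddle point; bond orders, charges and any energy named at B3LYP-D3(BJ)/def2-SVP are ours, on the data set's geometries. For the forward step the calculation gives a 57.2 kcal/mol barrier in electronic energy at B97-D3/def2-mSVP in the gas phase (above the reactant as the data set optimised it). How do the two sides compare? The calculation gives a reaction energy of -6.0 kcal/mol in electronic energy at B97-D3/def2-mSVP in the gas phase (between the two sides as the data set optimised them). For the way back it gives a reverse barrier of 63.3 kcal/mol in electronic energy at B97-D3/def2-mSVP in the gas phase (above the product as the data set optimised it). A second calculation, at the more reliable ωB97M-V/def2-TZVP//B3LYP-D3(BJ)/def2-SVP, gives this step a forward barrier of 64.7 kcal/mol.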